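The reaction as drawn for the cyanomethyl member is `FC(F)[CH2:8][OH:6].C[C:2](C)=[N:3]CC#N>>FC(F)[CH:8]=[O:6].C[CH:2](C)[NH:3]CC#N`. The alcohol `[OH:6][CH2:8]C(F)F` carries a difluoromethyl group on C8, and C8 also holds O6 and H8, while H6 is bonded to O6. Its partner `C[C:2](C)=[N:3]CC#N` has two methyl groups on C2, which is joined by a double bond to N3. Across the series, H8-C2 forms, H6-N3 forms, H8-C8 breaks and O6-H6 breaks. C8-O6 rises to a double bond and C2-N3 drops to a single bond. The products here are `O=CC(F)F` and `CC(C)NCC#N`.

Only the group on N3 differs from member to member, and it stands directly on a reacting atom. The members fall into two pairs as drawn. In `CC[N:3]=[C:2](C)C` and `C[C:2](C)=[N:3]CC#N`, a methylene carbon is bonded to N3, and in the cyanomethyl member that methylene bears the cyano group. In `C[C:2](C)=[N:3]c1cccc(Cl)c1` and `C[C:2](C)=[N:3]c1c(F)c(F)c(F)c(F)c1F`, a ring carbon is bonded to N3. The 3-chlorophenyl ring has one chlorine, meta to that carbon, and the pentafluorophenyl ring has fluorine on each of its five remaining carbons.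

The forecaster reasoned that the group on N3 alone would set the ordering of the barriers. It reasoned that the passage of hydrogen from C8 to C2 as a hydride would be the demanding part, and that groups draining electron density from the carbon-nitrogen double bond would lower the barrier. The ethyl group was expected to leave C2 least electrophilic and to give the highest barrier. The 3-chlorophenyl group should stand below ethyl through moderate withdrawal by its chlorine and conjugation of the ring with the nitrogen. The forecaster expected the cyanomethyl group to stand lower still through the inductive pull of its cyano group. The forecaster judged that the pentafluorophenyl ring would make C2 most electrophilic and would give the lowest barrier despite a poorly basic nitrogen.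

Now the barriers. Unless the sentence names something else, read every energy as electronic energy at ωB97M-V/def2-TZVP on geometries from B3LYP-D3(BJ)/def2-SVP in the gas phase and every barrier as measured from the separated molecules. The blind forecast that the barriers would rise in the order the pentafluorophenyl member, the cyanomethyl member, the 3-chlorophenyl member and the ethyl member does not hold: in rising order of the barrier in electronic energy above the separated molecules at ωB97M-V/def2-TZVP//B3LYP-D3(BJ)/def2-SVP in the gas phase: the ethyl member, 25.0 kcal/mol; the 3-chlorophenyl member, 28.9 kcal/mol; the cyanomethyl member, 30.1 kcal/mol; the pentafluorophenyl member, 33.5 kcal/mol. Across the four members, the calculation gives a range of 8.5 kcal/mol between the lowest and the highest value of the barrier in electronic energy above the separated molecules at ωB97M-V/def2-TZVP//B3LYP-D3(BJ)/def2-SVP in the gas phase in the series.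

Next comes the energy of the whole step. In rising order of the reaction energy in electronic energy between the separate, relaxed molecules of the two sides at ωB97M-V/def2-TZVP//B3LYP-D3(BJ)/def2-SVP in the gas phase: the 3-chlorophenyl member, 3.2 kcal/mol, and the cyanomethyl member, 3.4 kcal/mol, and the pentafluorophenyl member, 3.9 kcal/mol, about the same; the ethyl member, 5.0 kcal/mol.

The saddle point itself needs one further convention: bond orders are Wiberg bond orders in the IAO basis and charges are IAO charges, at B3LYP-D3(BJ)/def2-SVP. The transition state is central in all four members. How far have the bonds come there? The four forming and breaking bonds have made 52% of their change in bond order on average at the transition state of the cyanomethyl member, and the four forming and breaking bonds have made 58% of their change in bond order on average at the transition state of the ethyl member. The four forming and breaking bonds have made 56% of their change in bond order on average at the transition state of the 3-chlorophenyl member, and the four forming and breaking bonds have made 54% of their change in bond order on average at the transition state of the pentafluorophenyl member.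

How evenly the bonds change is a separate question. For the two members with a methylene on nitrogen, the calculation assigns a synchronicity of 0.79 at the transition state of the cyanomethyl member and a synchronicity of 0.74 at the transition state of the ethyl member. The two ring-bearing members show a synchronicity of 0.76 at the transition state of the 3-chlorophenyl member and a synchronicity of 0.78 at the transition state of the pentafluorophenyl member.

The individual bonds of one member can also be set against each other. O6-H6 and H6-N3 are about equally far along at the transition state of the ethyl member, and at the transition state of the ethyl member, H8-C8 and H8-C2 are about equally far along. H6-N3 is further along than H8-C2 at the transition state of the ethyl member.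

The remaining quantity is a charge, taken at O6, the oxygen of the alcohol. In rising order of the charge on O6 at the transition state: the ethyl member, -0.57 e, and the 3-chlorophenyl member, -0.56 e, about the same; the cyanomethyl member, -0.53 e, and the pentafluorophenyl member, -0.53 e, about the same. Does the charge on O6 at the transition state go along with the barrier?

Among the four members, in every pair that differs in both, the lower barrier in electronic energy above the separated molecules at ωB97M-V/def2-TZVP//B3LYP-D3(BJ)/def2-SVP in the gas phase goes with the more negative charge on O6 at the transition state; in two further pairs the barrier differs though that charge does not.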